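The bonds to make in `O=C1CC[N+:5](=[CH2:3])[N-:9]1.Clc1ccc(C[C:2]#[CH:6])cc1>>O=C1CC[N:5]2[CH2:3][C:2](Cc3ccc(Cl)cc3)=[CH:6][N:9]12` are C3-C2 and N9-C6, and none has to be broken outright. C3-N5 drops to a single bond, and C2-C6, drawn triple on the left, is drawn double on the right. C3 is the methylene carbon on the positively charged nitrogen N5, and N9 is the negatively charged nitrogen beside the carbonyl carbon of a five-membered ring. On the alkyne, C6 is the end carbon carrying hydrogen, and C2 carries the benzyl group with its chlorine. N5, C3, C2, C6 and N9 then make up a new five-membered ring that shares both nitrogens with the old one, and the product as drawn has a formal charge on neither nitrogen. As drawn, from left to right, this step is a 1,3-dipolar cycloaddition of an azomethine imine to an alkyne.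

The saddle point between these two sides and the minima on either side of it were optimised at B3LYP-D3(BJ)/def2-SVP, and every other level here is a single point on those geometries. When I plan a reaction from a paper, I want to see the level beside the barrier. How high is the barrier for this step at the level of the optimisation? What does each of the other levels give for this saddle point? And what separates each of those figures from the first one? Unless something else is named, an energy here is an electronic energy at B3LYP-D3(BJ)/def2-SVP in the gas phase and a barrier is counted from the separated molecules. On that footing, the calculation finds a barrier that comes to 4.9 kcal/mol above the separated molecules, in electronic energy at B3LYP-D3(BJ)/def2-SVP in the gas phase.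

Leaving off the dispersion term, the saddle point has a barrier that comes to 14.5 kcal/mol above the separated molecules, in electronic energy at B3LYP/def2-SVP//B3LYP-D3(BJ)/def2-SVP in the gas phase. Keeping the basis set and taking another method, it has a barrier that comes to 3.4 kcal/mol above the separated molecules, in electronic energy at PBE0-D3(BJ)/def2-SVP//B3LYP-D3(BJ)/def2-SVP in the gas phase. Two levels remain, each with its own method and its own basis set. One of them assigns a barrier that comes to 9.3 kcal/mol above the separated molecules, in electronic energy at ωB97M-V/def2-TZVP//B3LYP-D3(BJ)/def2-SVP in the gas phase. The other assigns a barrier that comes to 9.1 kcal/mol above the separated molecules, in electronic energy at ωB97X-D/6-311+G(d,p)//B3LYP-D3(BJ)/def2-SVP in the gas phase.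

The two ends of the path have energies of their own. For the level of the optimisation, the step has a reaction energy that comes to -61.9 kcal/mol between the separate, relaxed molecules of the two sides, in electronic energy at B3LYP-D3(BJ)/def2-SVP in the gas phase. The next two levels, in the same order, give a reaction energy that comes to -54.4 kcal/mol between the separate, relaxed molecules of the two sides, in electronic energy at B3LYP/def2-SVP//B3LYP-D3(BJ)/def2-SVP in the gas phase and a reaction energy that comes to -71.2 kcal/mol between the separate, relaxed molecules of the two sides, in electronic energy at PBE0-D3(BJ)/def2-SVP//B3LYP-D3(BJ)/def2-SVP in the gas phase. The remaining two give a reaction energy that comes to -59.5 kcal/mol between the separate, relaxed molecules of the two sides, in electronic energy at ωB97M-V/def2-TZVP//B3LYP-D3(BJ)/def2-SVP in the gas phase and a reaction energy that comes to -61.2 kcal/mol between the separate, relaxed molecules of the two sides, in electronic energy at ωB97X-D/6-311+G(d,p)//B3LYP-D3(BJ)/def2-SVP in the gas phase.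

Now back to the barrier, with each level set against the level of the optimisation. The dispersion term comes first: at B3LYP-D3(BJ)/def2-SVP, in electronic energy, the D3(BJ) dispersion term lowers the barrier, counted from the separated molecules, by 9.6 kcal/mol. Next, going from B3LYP-D3(BJ)/def2-SVP to PBE0-D3(BJ)/def2-SVP//B3LYP-D3(BJ)/def2-SVP, in electronic energy in the gas phase, lowers the barrier, counted from the separated molecules, by 1.5 kcal/mol. With the basis set changed as well, going from B3LYP-D3(BJ)/def2-SVP to ωB97M-V/def2-TZVP//B3LYP-D3(BJ)/def2-SVP, in electronic energy in the gas phase, raises the barrier, counted from the separated molecules, by 4.4 kcal/mol. Last of all, going from B3LYP-D3(BJ)/def2-SVP to ωB97X-D/6-311+G(d,p)//B3LYP-D3(BJ)/def2-SVP, in electronic energy in the gas phase, raises the barrier, counted from the separated molecules, by 4.2 kcal/mol.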